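How much does the barrier of this step depend on the level of theory, and what does each level give for it?

Let us begin with the drawing, `[CH2:2]=[N+:6]=[N-:8].C[C:9]#[C:5]c1cccc([N+](=O)[O-])c1>>C[C:9]1=[C:5](c2cccc([N+](=O)[O-])c2)[N:8]=[N:6][CH2:2]1`, and look at what sits on the reacting atoms. In the diazo compound, C2 is a methylene end, bonded to N6, and N6 is bonded to the terminal N8. In the alkyne, C9 carries a methyl group, while C5 carries a benzene ring with a nitro group in the meta position. As drawn, from left to right, this step is a 1,3-dipolar cycloaddition of a diazo compound to an alkyne. Reading across the arrow, C2-C9 and N8-C5 are the new bonds, C2-N6 drops to a single bond, and C9-C5 is drawn triple on the left and double on the right. The product has a ring of five atoms: C2, C9, C5, N8 and N6.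

Two things are open. How high is the saddle point of this step, and how much energy separates the two sides? And what happens to those values on the same structures at other levels?

The saddle point and the minima on both sides were optimised at B3LYP-D3(BJ)/def2-SVP, and every other level here is a single point on those geometries. Energies are given in electronic energy at B3LYP-D3(BJ)/def2-SVP in the gas phase and a barrier is counted from the separated molecules, unless something else is named. At the geometry's own level, the step has a barrier of 14.5 kcal/mol at B3LYP-D3(BJ)/def2-SVP in the gas phase, in electronic energy, above the separated molecules. Its two sides are separated by a -53.7 kcal/mol reaction energy at B3LYP-D3(BJ)/def2-SVP in the gas phase, in electronic energy, between the separate, relaxed molecules of the two sides.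

Keep the basis set and turn to B3LYP/def2-SVP. This calculation has a barrier of 20.5 kcal/mol at B3LYP/def2-SVP//B3LYP-D3(BJ)/def2-SVP in the gas phase, in electronic energy, above the separated molecules. For the whole step it has a -46.7 kcal/mol reaction energy at B3LYP/def2-SVP//B3LYP-D3(BJ)/def2-SVP in the gas phase, in electronic energy, between the separate, relaxed molecules of the two sides. With B3LYP-D3(BJ)/def2-SVP as the reference, B3LYP/def2-SVP//B3LYP-D3(BJ)/def2-SVP gives a barrier, counted from the separated molecules, that is 6.0 kcal/mol higher, in electronic energy in the gas phase.

Now change the basis set, to B3LYP/6-31G(d). Here we find a barrier of 18.8 kcal/mol at B3LYP/6-31G(d)//B3LYP-D3(BJ)/def2-SVP in the gas phase, in electronic energy, above the separated molecules. The two sides stand at a -50.3 kcal/mol reaction energy at B3LYP/6-31G(d)//B3LYP-D3(BJ)/def2-SVP in the gas phase, in electronic energy, between the separate, relaxed molecules of the two sides. With B3LYP-D3(BJ)/def2-SVP as the reference, B3LYP/6-31G(d)//B3LYP-D3(BJ)/def2-SVP gives a barrier, counted from the separated molecules, that is 4.3 kcal/mol higher, in electronic energy in the gas phase.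

What about a triple-zeta basis set? On the same geometries the calculation yields a barrier of 16.4 kcal/mol at B3LYP-D3(BJ)/def2-TZVP//B3LYP-D3(BJ)/def2-SVP in the gas phase, in electronic energy, above the separated molecules. Across the step it yields a -48.2 kcal/mol reaction energy at B3LYP-D3(BJ)/def2-TZVP//B3LYP-D3(BJ)/def2-SVP in the gas phase, in electronic energy, between the separate, relaxed molecules of the two sides. With B3LYP-D3(BJ)/def2-SVP as the reference, B3LYP-D3(BJ)/def2-TZVP//B3LYP-D3(BJ)/def2-SVP gives a barrier, counted from the separated molecules, that is 1.9 kcal/mol higher, in electronic energy in the gas phase.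

Two other functionals remain, and PBE0-D3(BJ)/def2-TZVP comes next. It places the saddle point at a barrier of 15.2 kcal/mol at PBE0-D3(BJ)/def2-TZVP//B3LYP-D3(BJ)/def2-SVP in the gas phase, in electronic energy, above the separated molecules. For the two sides it has a -58.6 kcal/mol reaction energy at PBE0-D3(BJ)/def2-TZVP//B3LYP-D3(BJ)/def2-SVP in the gas phase, in electronic energy, between the separate, relaxed molecules of the two sides. With B3LYP-D3(BJ)/def2-SVP as the reference, PBE0-D3(BJ)/def2-TZVP//B3LYP-D3(BJ)/def2-SVP moves the barrier, counted from the separated molecules, by no more than 0.7 kcal/mol, in electronic energy in the gas phase: the two values count as about the same.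

Finally, take M06-2X/6-31G(d). The saddle point stands at a barrier of 16.4 kcal/mol at M06-2X/6-31G(d)//B3LYP-D3(BJ)/def2-SVP in the gas phase, in electronic energy, above the separated molecules. The step as a whole carries a -58.7 kcal/mol reaction energy at M06-2X/6-31G(d)//B3LYP-D3(BJ)/def2-SVP in the gas phase, in electronic energy, between the separate, relaxed molecules of the two sides. With B3LYP-D3(BJ)/def2-SVP as the reference, M06-2X/6-31G(d)//B3LYP-D3(BJ)/def2-SVP gives a barrier, counted from the separated molecules, that is 1.9 kcal/mol higher, in electronic energy in the gas phase.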